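How high is the barrier of this step, when one saddle point can carry several different numbers?

Let us go slowly, and read the groups off the drawing: `Fc1cccc([N:5]=[N+:4]=[N-:8])c1.C/[CH:2]=[CH:1]\OC(F)(F)F>>C[C@H:2]1[N:5](c2cccc(F)c2)[N:4]=[N:8][C@H:1]1OC(F)(F)F`. C1 carries the trifluoromethoxy group through its oxygen, C2 carries a methyl group, and a double bond joins the two carbons. N5 is the azide nitrogen bonded to the fluorinated aryl ring, N4 is the central nitrogen, and N8 is the free end.

As drawn, from left to right, this step is a 1,3-dipolar cycloaddition of an azide to an alkene.

N5-C2 forms, N8-C1 forms, and the product is a ring of five atoms.

From these structures one would expect the oxygen on C1 to push electron density toward C2. The forecaster reasoned that pairing C2 with N5 should ease the climb relative to a plain alkene. The forecaster thought the trifluoromethyl group would blunt that donation, and that the fluorinated ring would only mildly tune the azide. It expected a strongly distorted azide at the transition state, and it expected the cis arrangement of the two groups to add some cost. The forecaster reasoned that trading the alkene pi bond and the weak terminal pi bonding of the azide for two new single bonds should release energy, and that the new ring should give part of it back.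

Now for energies: unless something else is named, an energy here is an electronic energy at ωB97M-V/def2-TZVP on geometries from B3LYP-D3(BJ)/def2-SVP in the gas phase and a barrier is counted from the separated molecules. For this step the calculation finds a barrier of 22.0 kcal/mol in electronic energy above the separated molecules at ωB97M-V/def2-TZVP//B3LYP-D3(BJ)/def2-SVP in the gas phase. The blind forecast of 24.0 kcal/mol for the barrier in electronic energy above the separated molecules at ωB97M-V/def2-TZVP//B3LYP-D3(BJ)/def2-SVP in the gas phase proved 2.0 kcal/mol too high, which counts as a hit.

The same saddle point carries other numbers, so let us walk through them one kind at a time. Zero-point energy gives a barrier of 22.8 kcal/mol in electronic energy with zero-point energy above the separated molecules at ωB97M-V/def2-TZVP//B3LYP-D3(BJ)/def2-SVP in the gas phase. Enthalpy has a barrier of 22.4 kcal/mol in enthalpy above the separated molecules at ωB97M-V/def2-TZVP//B3LYP-D3(BJ)/def2-SVP in the gas phase. Free energy brings a barrier of 35.4 kcal/mol in free energy (harmonic, 1 atm) above the separated molecules at ωB97M-V/def2-TZVP//B3LYP-D3(BJ)/def2-SVP in the gas phase. The treatment of the low modes gives a barrier of 36.9 kcal/mol in free energy (low modes after Grimme, 1 atm) above the separated molecules at ωB97M-V/def2-TZVP//B3LYP-D3(BJ)/def2-SVP in the gas phase.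

For dissolved species the standard state is a reference concentration of each molecule, where a gas takes a reference pressure. The harmonic treatment on that footing comes to a barrier of 33.6 kcal/mol in free energy (harmonic, 1 M) above the separated molecules at ωB97M-V/def2-TZVP//B3LYP-D3(BJ)/def2-SVP in the gas phase. With the low modes after Grimme, the figure is a barrier of 35.0 kcal/mol in free energy (low modes after Grimme, 1 M) above the separated molecules at ωB97M-V/def2-TZVP//B3LYP-D3(BJ)/def2-SVP in the gas phase.

Now to where the step leads. The step ends with a reaction energy that comes to -23.5 kcal/mol in electronic energy between the minima at the two ends of the path at ωB97M-V/def2-TZVP//B3LYP-D3(BJ)/def2-SVP in the gas phase. The same minima show a reaction energy that comes to -18.3 kcal/mol in electronic energy between the minima at the two ends of the path at B3LYP-D3(BJ)/def2-SVP in the gas phase. The separated sides show a reaction energy that comes to -29.4 kcal/mol in electronic energy between the separate, relaxed molecules of the two sides at ωB97M-V/def2-TZVP//B3LYP-D3(BJ)/def2-SVP in the gas phase. The blind forecast of -20.0 kcal/mol for the reaction energy in electronic energy between the separate, relaxed molecules of the two sides at ωB97M-V/def2-TZVP//B3LYP-D3(BJ)/def2-SVP in the gas phase proved 9.4 kcal/mol too high.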